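Take the sulfine `CC(C)/[CH:8]=[S+:1]/[O-:3]`. Its C8 carries an isopropyl group and one hydrogen and is double-bonded to S1, and S1 carries O3, with a formal plus on S1 and a formal minus on O3. The partner `CN(C)C(=O)[CH:7]=[CH2:2]` has the dimethylamide group on C7, while C2 is a bare methylene end. Written out whole, the reaction is `CC(C)/[CH:8]=[S+:1]/[O-:3].CN(C)C(=O)[CH:7]=[CH2:2]>>CC(C)[C@@H:8]1[S:1][O:3][CH2:2][C@@H:7]1C(=O)N(C)C`. The product holds a ring of five atoms: C8, S1, O3, C2 and C7. New bonds form at C8-C7 and O3-C2, and both C8-S1 and C7-C2 drop to a single bond.

As drawn, from left to right, this step is a 1,3-dipolar cycloaddition of a sulfine (a thiocarbonyl oxide) to an alkene.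

The forecaster reasoned that the sulfine would be a reactive partner with a weak carbon-sulfur pi bond. It reasoned that the amide would lower the acceptor orbital of the alkene, and that this would speed the addition. The negative oxygen O3 should attack C2, the end of the alkene that the forecaster pictured as the more electron-poor. For the overall energy, the forecaster argued that two pi bonds would be traded for two sigma bonds. The new carbon-carbon and carbon-oxygen bonds should be strong, and the lost pi bonds should be comparatively weak. The sulfur-oxygen single bond in the ring should pay some of that back. It concluded that the step would run clearly downhill.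

How high is the climb to the saddle point? What follows is electronic energy at ωB97M-V/def2-TZVP on geometries from B3LYP-D3(BJ)/def2-SVP in the gas phase wherever nothing else is named, with each barrier counted from the separated molecules. The calculation gives a barrier in electronic energy above the separated molecules at ωB97M-V/def2-TZVP//B3LYP-D3(BJ)/def2-SVP in the gas phase that comes to 14.6 kcal/mol. The blind forecast of 16.0 kcal/mol for the barrier in electronic energy above the separated molecules at ωB97M-V/def2-TZVP//B3LYP-D3(BJ)/def2-SVP in the gas phase came out 1.4 kcal/mol too high, which counts as a hit.

A chemist planning around that figure will ask how much it hangs on the method. The same structures can be rescored with other methods, and the barrier in electronic energy above the separated molecules in the gas phase, always with the saddle point and the minima on both sides as optimised at B3LYP-D3(BJ)/def2-SVP, comes to 2.6 kcal/mol at B3LYP-D3(BJ)/def2-SVP, 11.7 kcal/mol at PBE0-D3(BJ)/def2-TZVP, 11.7 kcal/mol at ωB97X-D/6-311+G(d,p), 17.8 kcal/mol at ωB97X-D/def2-TZVP and 14.6 kcal/mol at ωB97M-V/def2-TZVP. Each of these can also be set against the method that made the geometries. Going from B3LYP-D3(BJ)/def2-SVP to PBE0-D3(BJ)/def2-TZVP//B3LYP-D3(BJ)/def2-SVP, in electronic energy in the gas phase, raises the barrier, counted from the separated molecules, by 9.1 kcal/mol. Next, going from B3LYP-D3(BJ)/def2-SVP to ωB97X-D/6-311+G(d,p)//B3LYP-D3(BJ)/def2-SVP, in electronic energy in the gas phase, raises the barrier, counted from the separated molecules, by 9.1 kcal/mol. Finally, going from B3LYP-D3(BJ)/def2-SVP to ωB97X-D/def2-TZVP//B3LYP-D3(BJ)/def2-SVP, in electronic energy in the gas phase, raises the barrier, counted from the separated molecules, by 15.3 kcal/mol.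

Now for where the step leads. The calculation reports a reaction energy of -35.0 kcal/mol in electronic energy between the separate, relaxed molecules of the two sides at ωB97M-V/def2-TZVP//B3LYP-D3(BJ)/def2-SVP in the gas phase. For the energy of the whole step, the blind forecast of -30.0 kcal/mol for the reaction energy in electronic energy between the separate, relaxed molecules of the two sides at ωB97M-V/def2-TZVP//B3LYP-D3(BJ)/def2-SVP in the gas phase came out 5.0 kcal/mol too high. The path itself has a reaction energy of -29.3 kcal/mol in electronic energy between the minima at the two ends of the path at ωB97M-V/def2-TZVP//B3LYP-D3(BJ)/def2-SVP in the gas phase. The geometry's own method has a reaction energy of -34.9 kcal/mol in electronic energy between the minima at the two ends of the path at B3LYP-D3(BJ)/def2-SVP in the gas phase.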